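How much of the new ring is in place at the top of the path? The step as drawn is `CC(C)C[C:4]([N-:7][N+:1]#[C:6]C)=[O:9]>>CC(C)C[c:4]1[n:7][n:1][c:6](C)[o:9]1`. As drawn, from left to right, this step is a ring closure of an N-acyl nitrile imine to a 1,3,4-oxadiazole.

Read along the open chain of the reactant, the atoms run O9, C4, N7, N1, C6. O9 is the carbonyl oxygen on C4, and C4 also carries the isobutyl group. N7 bears the formal negative charge and N1 the formal positive charge, and N1 is triply bonded to C6, which carries a methyl group. O9 and C6 are the ends of this chain, and C6-O9 is the new bond. The product is a five-membered ring with the two nitrogens bonded to each other. The drawing asks for changes elsewhere as well: C4-O9 drops to a single bond, N7-C4 rises to a double bond, and C6-N1 goes from triple to double.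

Two questions are open. Do the neighbouring bonds shift while the new bond takes shape? Do the charges on the two meeting atoms move on the way up? For both, charges are IAO charges and bond orders are Wiberg bond orders in the IAO basis, at B3LYP-D3(BJ)/def2-SVP.

At the carbon end, the calculation places a charge of 0.10 e on C6 at the reactant end of the path, and then a charge of 0.18 e on C6 at the transition state. At the oxygen end it places a charge of -0.49 e on O9 at the reactant end of the path, and then a charge of -0.48 e on O9 at the transition state.

How close have the two ends come at the saddle point? The optimised structure has a C6-O9 distance of 2.33 Å, and the ring at the end of the path has a C6-O9 distance of 1.36 Å at the product end of the path. And the bonds around the ring? At the transition state the computed structure shows C6-O9 with a bond order of 0.20 at the transition state, N7-C4 with a bond order of 1.23 and C6-N1 with a bond order of 2.28. Alongside these stands C4-O9 with a bond order of 1.62.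

How far along is the new bond? C6-O9 has made 15% of its change in bond order. The saddle point is early.

How high is the climb to that point? Energies are given in electronic energy at ωB97M-V/def2-TZVP//B3LYP-D3(BJ)/def2-SVP in the gas phase, unless something else is named, and a barrier is counted from the minimum at the reactant end of the path. The climb comes out as a 4.5 kcal/mol barrier in electronic energy above the minimum at the reactant end of the path at ωB97M-V/def2-TZVP//B3LYP-D3(BJ)/def2-SVP in the gas phase. Where does the step end? The path closes at the ring, with a reaction energy in electronic energy between the minima at the two ends of the path at ωB97M-V/def2-TZVP//B3LYP-D3(BJ)/def2-SVP in the gas phase that comes to -41.2 kcal/mol.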